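The step joins two molecules: partner A is `COC(=O)[C:3](C#N)=[N+:7]=[N-:1]`, which bears N1, C3 and N7, and partner B is `[CH2:2]=[CH:6]OC`, which bears C2 and C6. In partner A, C3 carries a methyl ester group and a cyano group and is doubly bonded to N7, which bears the formal positive charge; N1, at the end of the chain, bears the formal negative one. In partner B, C6 carries a methoxy group and C2 is an unsubstituted methylene end.

Which bonds have to change? C3-C2 forms and N1-C6 forms, so a ring of five atoms closes in the product `COC(=O)[C@@:3]1(C#N)[CH2:2][C@@H:6](OC)[N:1]=[N:7]1`. C3-N7 drops to a single bond, and C2-C6 drops to a single bond as well.

What would one expect from these groups alone? The forecaster reasoned that the ester and cyano groups make C3 the electrophilic end of partner A, which is probably mistaken, as in such a diazo compound that end is normally the terminal nitrogen, N1. It reasoned that the methoxy oxygen pushes density onto C2, so that C2 should be the nucleophilic end of partner B. From this pairing the forecaster expected an uneven transition state, with C3-C2 mostly made and short, while N1-C6 should stay long. For the barrier the forecaster assumed that such a doubly substituted partner would add readily, and it expected the cost of bringing two molecules together to come on top of the electronic part.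

How long are the new bonds at the saddle point? The optimised structure, where the reacting atoms form a ring of five atoms and the ester carbonyl group lies s-trans to the C3-N7 bond, has C3-C2 at 2.17 Å and N1-C6 at 2.21 Å at the transition state. On the carbon-carbon contact, the forecast of 2.20 Å for C3-C2 came out 0.03 Å too long, which counts as a hit. For the nitrogen end, the forecast of 2.70 Å for N1-C6 came out 0.49 Å too long.

How far has each bond come? Here by bond order is meant the Wiberg bond order in the IAO basis, by charge the IAO charge, at B3LYP-D3(BJ)/def2-SVP. In these terms C3-C2 has made 39% of its change in bond order at the transition state, and N1-C6 has made 37% of its change in bond order. The blind forecast that C3-C2 would be further along than N1-C6 at the transition state stays open: the calculation does not settle it. As to its place between the two sides, the saddle point is early, and the path has a single stage.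

What does it cost to bend each partner into shape? A word on conventions comes before the energies: barriers are counted from the separated molecules; unless something else is named they are given in free energy (low modes after Grimme, 1 atm), in the gas phase, at ωB97M-V/def2-TZVP//B3LYP-D3(BJ)/def2-SVP. In the calculation, the 29.7 kcal/mol of electronic energy to distort partner A, the 11.3 kcal/mol of electronic energy to distort partner B and the electronic interaction energy of -22.0 kcal/mol between them add up to the barrier of 19.0 kcal/mol in electronic energy above the separated molecules at B3LYP-D3(BJ)/def2-SVP in the gas phase.

How high is the climb in free energy? The calculation finds a 38.7 kcal/mol barrier in free energy (low modes after Grimme, 1 atm) above the separated molecules at ωB97M-V/def2-TZVP//B3LYP-D3(BJ)/def2-SVP in the gas phase. The blind forecast of 21.0 kcal/mol for the barrier in free energy (low modes after Grimme, 1 atm) above the separated molecules at ωB97M-V/def2-TZVP//B3LYP-D3(BJ)/def2-SVP in the gas phase came out 17.7 kcal/mol too low.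

Where does the step end? The ring product lies at a reaction energy of -10.7 kcal/mol in free energy (low modes after Grimme, 1 atm) between the separate, relaxed molecules of the two sides at ωB97M-V/def2-TZVP//B3LYP-D3(BJ)/def2-SVP in the gas phase.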